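What changes among the four paths that join `C=[N+](C)[N-]C(C)=O` and `C=CC`, and what barrier does each path have?

Start with what the four paths share. All of them begin from the same two molecules, `CC(=O)[N-:6][N+:1](C)=[CH2:2]` and `C[CH:8]=[CH2:7]`, and each ends in a five-membered ring. In the nitrogen-containing molecule, N6 carries the formal negative charge and the acetyl group, N1 carries the formal positive charge and a methyl group, and C2 is double-bonded to N1. The new bonds start from its two outer atoms, C2 and N6. The other molecule brings the two carbons of its double bond, C7 and C8, and C8 carries the methyl group. Two bonds form in every path. C2-N1 drops to a single bond, and so does the double bond between C7 and C8.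

Now the fork. In the two paths named substituted carbon at carbon, the new bonds are C2-C8 and N6-C7, and the methyl-bearing carbon ends up joined to C2. In the two paths named substituted carbon at nitrogen, the new bonds are C2-C7 and N6-C8, and the methyl-bearing carbon ends up joined to N6. Each pairing then goes by two names, exo and endo, with the same bonds forming under both. The two substituted carbon at carbon paths are drawn with the product `CC(=O)N1C[C@H](C)CN1C`. The endo substituted carbon at nitrogen path leads to `CC(=O)N1[C@@H](C)CCN1C`, and the exo substituted carbon at nitrogen path leads to `CC(=O)N1[C@H](C)CCN1C`. These two drawings are mirror images, and the hand shown is arbitrary: each path gives both enantiomers.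

Three questions stay open. How long are the forming bonds at each transition state? What do the two alkene carbons carry there? And what barrier does each of the four paths have?

Take the paths one at a time and look at the forming bonds. One optimised structure has 2.25 Å for C2-C8 and 2.29 Å for N6-C7 at the transition state of the exo substituted carbon at carbon path. The next saddle point shows 2.21 Å for C2-C7 and 2.34 Å for N6-C8 at the transition state of the endo substituted carbon at nitrogen path. Another has 2.20 Å for C2-C7 and 2.36 Å for N6-C8 at the transition state of the exo substituted carbon at nitrogen path. The remaining one has 2.23 Å for C2-C8 and 2.28 Å for N6-C7 at the transition state of the endo substituted carbon at carbon path.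

How far along are these structures? Before that answer, a word on terms: by bond order is meant the Wiberg bond order in the IAO basis, by charge the IAO charge, at B3LYP-D3(BJ)/def2-SVP. In the calculation, the transition state is early in all four paths.

Next, the charges on the two alkene carbons, taken at the two exo saddle points. One of them has a charge of -0.24 e on C7 at the transition state of the exo substituted carbon at carbon path and a charge of -0.16 e on C8. The other has a charge of -0.33 e on C7 at the transition state of the exo substituted carbon at nitrogen path and a charge of -0.06 e on C8.

With the structures in hand, we can turn to the energies, and all four paths share one zero: barriers are counted from the separated molecules; unless something else is named they are given in electronic energy, in the gas phase, at ωB97M-V/def2-TZVP//B3LYP-D3(BJ)/def2-SVP. In the order used for the lengths, the calculation gives a barrier on the exo substituted carbon at carbon path of 13.3 kcal/mol in electronic energy above the separated molecules at ωB97M-V/def2-TZVP//B3LYP-D3(BJ)/def2-SVP in the gas phase. Next comes a barrier on the endo substituted carbon at nitrogen path of 12.7 kcal/mol in electronic energy above the separated molecules at ωB97M-V/def2-TZVP//B3LYP-D3(BJ)/def2-SVP in the gas phase. Then comes a barrier on the exo substituted carbon at nitrogen path of 11.2 kcal/mol in electronic energy above the separated molecules at ωB97M-V/def2-TZVP//B3LYP-D3(BJ)/def2-SVP in the gas phase. The remaining path has a barrier on the endo substituted carbon at carbon path of 14.0 kcal/mol in electronic energy above the separated molecules at ωB97M-V/def2-TZVP//B3LYP-D3(BJ)/def2-SVP in the gas phase.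

Set the two names of the nitrogen pairing side by side: going from the exo substituted carbon at nitrogen path to the endo substituted carbon at nitrogen path raises the barrier in electronic energy above the separated molecules at ωB97M-V/def2-TZVP//B3LYP-D3(BJ)/def2-SVP in the gas phase by 1.5 kcal/mol, from 11.2 kcal/mol to 12.7 kcal/mol. For that pair, the exo substituted carbon at nitrogen path is favoured over the endo substituted carbon at nitrogen path, of the paths computed. Now hold the name fixed and change the pairing. For the two exo paths, the barrier in electronic energy above the separated molecules at ωB97M-V/def2-TZVP//B3LYP-D3(BJ)/def2-SVP in the gas phase on the exo substituted carbon at nitrogen path, 11.2 kcal/mol, is lower than that on the exo substituted carbon at carbon path, 13.3 kcal/mol. For the two endo paths, the barrier in electronic energy above the separated molecules at ωB97M-V/def2-TZVP//B3LYP-D3(BJ)/def2-SVP in the gas phase on the endo substituted carbon at nitrogen path, 12.7 kcal/mol, is lower than that on the endo substituted carbon at carbon path, 14.0 kcal/mol. Across all four, the calculation spans a range of 2.8 kcal/mol between the lowest and the highest value of the barrier in electronic energy above the separated molecules at ωB97M-V/def2-TZVP//B3LYP-D3(BJ)/def2-SVP in the gas phase in the series.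

One quantity remains, and it belongs to the products. How do the four paths line up from the separated molecules to the ring? Here the calculation has them in rising order of the reaction energy in electronic energy between the separate, relaxed molecules of the two sides at ωB97M-V/def2-TZVP//B3LYP-D3(BJ)/def2-SVP in the gas phase: the endo substituted carbon at nitrogen path, -50.9 kcal/mol, and the exo substituted carbon at nitrogen path, -50.9 kcal/mol, about the same; the endo substituted carbon at carbon path, -49.0 kcal/mol, and the exo substituted carbon at carbon path, -49.0 kcal/mol, about the same.

Does the reaction energy go along with the barrier here?

Among the four paths, in every pair that differs in both, the lower barrier in electronic energy above the separated molecules at ωB97M-V/def2-TZVP//B3LYP-D3(BJ)/def2-SVP in the gas phase goes with the lower reaction energy between the separate, relaxed molecules of the two sides; in one further pair the barrier differs though the reaction energy does not.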